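Question: what happens, bond by bond and in energy, along the step `C/[N:8]=[CH:4]/[N-:6][N+:2]#[C:5]c1cccc(C(F)(F)F)c1>>C[n:8]1[cH:4][n:6][n:2][c:5]1-c1cccc(C(F)(F)F)c1`?

The step drawn here, read from left to right, is a ring closure of an N-imidoyl nitrile imine to a 4H-1,2,4-triazole.

C5-N8 forms, and it is the one new bond. It closes a five-membered ring of N8, C4, N6, N2 and C5. No bond breaks outright in the drawing. What the drawing does show is a redistribution of the multiple bonds: C4-N8 drops to a single bond, N6-C4 rises to a double bond, and C5-N2 goes from a triple bond to a double bond. The reactant carries a negative formal charge on N6 and a positive one on N2. N8 bears the methyl group, C4 a hydrogen, and C5 the aryl ring with its trifluoromethyl group in the meta position.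

Three questions are open. How close have C5 and N8 come at the saddle point? How far has each bond moved by then? How high is the barrier, and where does the step end?

Start with the distance. The optimised saddle point has C5-N8 measuring 2.46 Å at the transition state, and the closed ring has C5-N8 measuring 1.38 Å at the product end of the path.

The bond orders are of Wiberg's kind, in the IAO basis and the charges are IAO charges, at B3LYP-D3(BJ)/def2-SVP. The forming link stands at a C5-N8 bond order of 0.19 at the transition state, and C5-N8 stands at 12% of its change in bond order. Along the chain stand an N6-C4 bond order of 1.19, a C5-N2 bond order of 2.20 and a C4-N8 bond order of 1.74. This is an early transition state, and along the path the bonds change in one stage.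

How do the charges on the two closing atoms stand? The calculation has C5 with a charge of 0.08 e at the reactant end of the path and C5 with a charge of 0.15 e at the transition state. Its partner shows N8 with a charge of -0.35 e at the reactant end of the path and N8 with a charge of -0.33 e at the transition state.

Now the energy. Energies are given in electronic energy at ωB97M-V/def2-TZVP//B3LYP-D3(BJ)/def2-SVP in the gas phase and a barrier is counted from the minimum at the reactant end of the path, unless something else is named. The step has to pass a barrier that comes to 4.4 kcal/mol in electronic energy above the minimum at the reactant end of the path at ωB97M-V/def2-TZVP//B3LYP-D3(BJ)/def2-SVP in the gas phase.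

Does a continuum solvent model move that value? Going from the gas phase to the SMD (solvation model based on density) continuum model of acetonitrile at B3LYP-D3(BJ)/def2-SVP, in electronic energy, moves the barrier, counted from the reactant at its lowest located minimum, by 0.4 kcal/mol: the two values count as about the same.

Where does the step end? The closed ring comes out with a reaction energy that comes to -61.9 kcal/mol in electronic energy between the minima at the two ends of the path at ωB97M-V/def2-TZVP//B3LYP-D3(BJ)/def2-SVP in the gas phase.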